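A: Here is the step as drawn: `C[S:9][O:3][CH2:4][C:6]#[C:7]c1ccc([N+](=O)[O-])cc1>>C[S@:9](=[O:3])[C:7](c1ccc([N+](=O)[O-])cc1)=[C:6]=[CH2:4]`. On the left, S9 carries a methyl group and is bound to O3. O3 is bound to the methylene carbon C4, and C4 stands on the alkyne carbon C6. The other alkyne carbon, C7, bears a phenyl ring with a nitro group para to the alkyne.

B: And on the right?

A: S9 keeps its methyl group and O3, and it now holds C7 as well. C7-S9 forms and C4-O3 breaks. C6-C4 rises to a double bond, and so does O3-S9. C7-C6, triple on the left, is double on the right.

A: The step drawn here, read from left to right, is a [2,3]-sigmatropic rearrangement of a propargylic sulfenate to an allenyl sulfoxide.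

B: Where was the geometry found?

A: The saddle point and the minima on both sides were optimised at B3LYP-D3(BJ)/def2-SVP. At that saddle point the reacting atoms S9, O3, C4, C6 and C7 form a ring of five atoms. Every other level is a single point on those geometries.

B: Then three things are open. How high is the barrier at the level of the geometry? What do the other levels give for this saddle point? And what is the reaction energy at each?

A: The setting, unless another is named: electronic energy, B3LYP-D3(BJ)/def2-SVP, the gas phase, with a barrier measured from the reactant at its lowest located minimum. The calculation there has a 21.0 kcal/mol barrier in electronic energy above the reactant at its lowest located minimum at B3LYP-D3(BJ)/def2-SVP in the gas phase.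

B: And B3LYP-D3(BJ)/def2-TZVP?

A: On those same geometries the calculation comes to a 15.5 kcal/mol barrier in electronic energy above the reactant at its lowest located minimum at B3LYP-D3(BJ)/def2-TZVP//B3LYP-D3(BJ)/def2-SVP in the gas phase.

B: The remaining two levels?

A: One of them gives a 25.9 kcal/mol barrier in electronic energy above the reactant at its lowest located minimum at M06-2X/6-311+G(d,p)//B3LYP-D3(BJ)/def2-SVP in the gas phase. The other gives a 23.2 kcal/mol barrier in electronic energy above the reactant at its lowest located minimum at M06-2X/def2-TZVP//B3LYP-D3(BJ)/def2-SVP in the gas phase.

B: Now the product side, in the same order of levels.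

A: The start is a 7.5 kcal/mol reaction energy in electronic energy between the reactant and the product, each at its lowest located minimum at B3LYP-D3(BJ)/def2-SVP in the gas phase. Next comes a -5.0 kcal/mol reaction energy in electronic energy between the reactant and the product, each at its lowest located minimum at B3LYP-D3(BJ)/def2-TZVP//B3LYP-D3(BJ)/def2-SVP in the gas phase. Then there is a 9.4 kcal/mol reaction energy in electronic energy between the reactant and the product, each at its lowest located minimum at M06-2X/6-311+G(d,p)//B3LYP-D3(BJ)/def2-SVP in the gas phase. The last level gives a 1.2 kcal/mol reaction energy in electronic energy between the reactant and the product, each at its lowest located minimum at M06-2X/def2-TZVP//B3LYP-D3(BJ)/def2-SVP in the gas phase.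

B: Back to the barrier. What is the shift of each level against the level of the geometry?

A: From B3LYP-D3(BJ)/def2-SVP to B3LYP-D3(BJ)/def2-TZVP//B3LYP-D3(BJ)/def2-SVP the barrier, counted from the reactant at its lowest located minimum, falls by 5.5 kcal/mol; both barriers are in electronic energy in the gas phase.

B: The next one?

A: From B3LYP-D3(BJ)/def2-SVP to M06-2X/6-311+G(d,p)//B3LYP-D3(BJ)/def2-SVP the barrier, counted from the reactant at its lowest located minimum, rises by 4.9 kcal/mol; both barriers are in electronic energy in the gas phase.

B: And the last?

A: From B3LYP-D3(BJ)/def2-SVP to M06-2X/def2-TZVP//B3LYP-D3(BJ)/def2-SVP the barrier, counted from the reactant at its lowest located minimum, rises by 2.2 kcal/mol; both barriers are in electronic energy in the gas phase. Outside that comparison, ωB97M-V/def2-TZVP, which benchmarks usually find more accurate, gives this step a barrier of 20.8 kcal/mol and a reaction energy of -2.0 kcal/mol on the same geometries. Whether the step is uphill or downhill therefore depends on the level. By experiment this kind of rearrangement runs downhill, even where a calculation makes it uphill: in solution, propargylic sulfenates as a rule turn wholly into the allenyl sulfoxides.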